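In the step `CC[N@@H+:2]([O-:3])[C:7](N)=O>>CC[NH:2][O:3][C:7](N)=O`, N2 carries an ethyl group, one hydrogen, the oxygen O3 and the carbon C7, and it bears a positive formal charge, while O3, bonded to N2 alone, bears a negative one. A carbon-oxygen bond forms and a carbon-nitrogen bond breaks: this pattern the step shares with the other members of its class, steps that start from one molecule, all from a public data set, all recomputed alike. The sorting looks at the changing bonds and at which of them share an atom, at nothing beyond in the molecule; the members hold up to 10 non-hydrogen atoms. The reactant `CC[N@@H+:2]([O-:3])[C:7](N)=O` is one neutral molecule overall, with the two opposite formal charges on the adjacent atoms N2 and O3. C7 is a carbonyl carbon: besides its doubly bonded oxygen it bears an amino group, and its third bond runs to N2. O3 and C7 are both direct neighbours of N2, and they have no bond to each other in the reactant. The four different substituents on N2 carry a defined configuration in the drawing. Between the labelled atoms, two bonds change: N2-C7 breaks and C7-O3 forms. In the product `CC[NH:2][O:3][C:7](N)=O`, C7 bears O3 in the place of N2, O3 bridges N2 and C7 with no formal charge, and N2, now with three substituents, is neutral as well. The geometries come from B3LYP-D3(BJ)/def2-SVP; the barriers, electronic energies in the gas phase, count from the minimum at the reactant end of the path. The barrier of this step: 19.0 kcal/mol at M06-2X/def2-TZVP; 18.8 kcal/mol at ωB97M-V/def2-TZVP; the move, -0.2 kcal/mol. Over 145 steps of the class, computed alike, that change has a median of -2.1 kcal/mol; its middle eight tenths run from -3.2 kcal/mol to +0.1 kcal/mol: this step lies inside that span. The class's median move, -2.1 kcal/mol, is smaller than the allowance: on a next step of this class computed alike it is the allowance that counts: 2.2 kcal/mol around the barrier at M06-2X/def2-TZVP with the median added, as in eight of ten or more of these steps. Taken as it is, this step's barrier at M06-2X/def2-TZVP misses the one at ωB97M-V/def2-TZVP by 0.2 kcal/mol; the class's median added gives a sum of 16.9 kcal/mol, 1.9 kcal/mol away: within the allowance; for this one step adding the median widens the miss. This step belongs to the 145 steps counted.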